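`CC[C:2]#[N+:3][O-:6].O=C1C=CC(=O)[CH:5]=[C:7]1Cl`

An ethyl group sits on C2, chlorine sits on C7, and a carbonyl carbon stands next to each of C5 and C7 in the reaction as drawn: `CC[C:2]#[N+:3][O-:6].O=C1C=CC(=O)[CH:5]=[C:7]1Cl>>CC[C:2]1=[N:3][O:6][C@@H:5]2C(=O)C=CC(=O)[C@:7]12Cl`. As drawn, from left to right, this step is a 1,3-dipolar cycloaddition of a nitrile oxide to an alkene.

What does each molecule bring? `CC[C:2]#[N+:3][O-:6]` is the nitrile oxide. Its C2 is triple-bonded to N3, N3 bears a formal positive charge, and O6 bears a formal negative charge. `O=C1C=CC(=O)C(Cl)=C1` is a chlorinated quinone: a six-membered carbon ring with two carbonyl groups and two carbon-carbon double bonds.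

Which double bond of the quinone takes part? It is C7-C5, the one with the chlorine on C7 and a hydrogen on C5. The other double bond of the ring carries a hydrogen on each of its carbons and stands unchanged in the product.

Which atoms join? Two bonds form in the same step. C2-C7 joins the carbon of the nitrile oxide to the chlorine-bearing carbon, and O6-C5 joins the oxygen to the hydrogen-bearing carbon. C2-N3 drops to a double bond, and C7-C5 drops to a single bond.

What is new in the product? In `CC[C:2]1=[N:3][O:6][C@@H:5]2C(=O)C=CC(=O)[C@:7]12Cl`, a new ring runs through C2, N3, O6, C5 and C7, and it shares C7-C5 with the six-membered carbon ring. N3 and O6 carry no formal charge. C2 keeps its ethyl group, C7 now bears chlorine and C2, and C5 now bears hydrogen and O6.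

On geometries from B3LYP-D3(BJ)/def2-SVP throughout: electronic energies in the gas phase, with barriers from the separated molecules. This step's barrier reads 4.5 kcal/mol at B3LYP-D3(BJ)/def2-SVP and 9.5 kcal/mol at ωB97M-V/def2-TZVP, a move by +5.0 kcal/mol. Its class, 1,453 steps computed alike, has a median of +4.9 kcal/mol for that change, with eight of ten from +3.8 kcal/mol to +5.7 kcal/mol: this step lies inside that span. For a next step of this class computed alike: add the class's median to the barrier at B3LYP-D3(BJ)/def2-SVP and allow for 1.1 kcal/mol: so near the sum came to the barrier at ωB97M-V/def2-TZVP in eight of ten or more of these steps. This step's own sum, 9.4 kcal/mol, misses its barrier at ωB97M-V/def2-TZVP by 0.1 kcal/mol: within the allowance.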